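Two bonds have to be made in `CO[c:1]1[cH:4][cH:7]o[cH:5]1.c1ccc([N:8]=[O:3])cc1>>CO[C:1]1=[CH:4][C@@H:7]2O[C@H:5]1[O:3][N:8]2c1ccccc1`: C7-N8 and C5-O3. Read off the drawing, C7-N8 joins the nitrogen that carries the phenyl group to a ring carbon of the furan, and C5-O3 joins the nitroso oxygen to the other carbon bonded to the ring oxygen. The methoxy group stands on C1, the direct neighbour of C5. C7-C4 drops to a single bond, C1-C5 drops to a single bond and N8-O3 drops to a single bond, while C4-C1 rises to a double bond. In the product the ring oxygen bridges C5 and C7, and a new six-membered ring runs through C7, N8, O3, C5, C1 and C4. As drawn, from left to right, this step is a hetero-Diels-Alder reaction of a diene with a heterodienophile. At the transition state the reacting atoms form a ring of six atoms, and the arrangement is endo, with phenyl as the reference group. How high is the barrier at this saddle point, and from which starting point is it counted? How far does the number move when the level of theory changes, and when a solvent model is added?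

The setting, unless another is named: electronic energy, ωB97M-V/def2-TZVP//B3LYP-D3(BJ)/def2-SVP, the gas phase, with a barrier measured from the separated molecules. The calculation finds a barrier that comes to 14.1 kcal/mol in electronic energy above the separated molecules at ωB97M-V/def2-TZVP//B3LYP-D3(BJ)/def2-SVP in the gas phase. The two partners also have a complex, the minimum at the reactant end of the path. This second zero yields a barrier that comes to 17.9 kcal/mol in electronic energy above the complex of the two partners at ωB97M-V/def2-TZVP//B3LYP-D3(BJ)/def2-SVP in the gas phase. The distance between the two zeros can be read at the level on which the geometries were optimised. Counted from the complex of the two partners the barrier in electronic energy at B3LYP-D3(BJ)/def2-SVP in the gas phase is 6.2 kcal/mol higher than counted from the separated molecules. Keep basis-set superposition in mind: with a double-zeta basis, partners that sit close use each other's basis functions, so the complex and the saddle point both come out a few kcal/mol too low relative to the separated molecules.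

The next variable is the level of theory, with the geometries held fixed. One set of structures, the saddle point and the minima on both sides as optimised at B3LYP-D3(BJ)/def2-SVP, gives a barrier in electronic energy above the separated molecules in the gas phase of 10.2 kcal/mol at B3LYP-D3(BJ)/def2-SVP, 13.2 kcal/mol at M06-2X/6-311+G(d,p), 14.8 kcal/mol at M06-2X/def2-TZVP, 9.8 kcal/mol at PBE0-D3(BJ)/def2-TZVP and 14.1 kcal/mol at ωB97M-V/def2-TZVP. Each shift is taken against the level of the geometry. In electronic energy in the gas phase, the change from B3LYP-D3(BJ)/def2-SVP to M06-2X/6-311+G(d,p)//B3LYP-D3(BJ)/def2-SVP raises the barrier, counted from the separated molecules, by 3.0 kcal/mol, and in electronic energy in the gas phase, the change from B3LYP-D3(BJ)/def2-SVP to M06-2X/def2-TZVP//B3LYP-D3(BJ)/def2-SVP raises the barrier, counted from the separated molecules, by 4.6 kcal/mol. In electronic energy in the gas phase, the change from B3LYP-D3(BJ)/def2-SVP to PBE0-D3(BJ)/def2-TZVP//B3LYP-D3(BJ)/def2-SVP moves the barrier, counted from the separated molecules, by 0.4 kcal/mol: the two values count as about the same. Continuum models of a solvent come last. Going from the gas phase to a conductor-like polarizable continuum model of acetonitrile at B3LYP-D3(BJ)/def2-SVP, in electronic energy, moves the barrier, counted from the separated molecules, by 0.2 kcal/mol: the two values count as about the same, and going from the gas phase to the SMD (solvation model based on density) continuum model of acetonitrile at B3LYP-D3(BJ)/def2-SVP, in electronic energy, moves the barrier, counted from the separated molecules, by 0.9 kcal/mol: the two values count as about the same. Likewise, going from the gas phase to a conductor-like polarizable continuum model of toluene at B3LYP-D3(BJ)/def2-SVP, in electronic energy, moves the barrier, counted from the separated molecules, by 0.1 kcal/mol: the two values count as about the same, and going from the gas phase to the SMD (solvation model based on density) continuum model of toluene at B3LYP-D3(BJ)/def2-SVP, in electronic energy, moves the barrier, counted from the separated molecules, by 0.2 kcal/mol: the two values count as about the same.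

Where does the step lead? The step carries a reaction energy that comes to -7.3 kcal/mol in electronic energy between the minima at the two ends of the path at ωB97M-V/def2-TZVP//B3LYP-D3(BJ)/def2-SVP in the gas phase. The same path shows a reaction energy that comes to -0.9 kcal/mol in electronic energy between the minima at the two ends of the path at B3LYP-D3(BJ)/def2-SVP in the gas phase.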